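`CC(=O)OC[CH2:6][S:9][S@:3](C(C)(C)C)=[O:4]>>CC(=O)OC[CH:6]=[S:9].CC(C)(C)[S:3][OH:4]`

`CCC[CH2:6][S:9][S@:3](C(C)(C)C)=[O:4]>>CCC[CH:6]=[S:9].CC(C)(C)[S:3][OH:4]`

The pair shown is made of two reactions of a single class: each time, from left to right as drawn, a syn elimination of a thiosulfinate over five centres, giving a thiocarbonyl compound and a sulfenic acid.

The two structures differ in a single group: the acetoxymethyl member has an acetoxymethyl group on C6, and the propyl member has a propyl group there. The left-hand side of each reaction holds one molecule, a thiosulfinate. In it, C6 bears H6 and is singly bonded to S9; S9 is bonded to S3; and S3 bears a tert-butyl group and a doubly bonded O4. The right-hand side of each reaction holds two molecules. One is the thiocarbonyl compound, in which C6 is doubly bonded to S9. The other, the same for both members, is the sulfenic acid, in which S3 bears the tert-butyl group and O4, and O4 bears the former H6. Between the two sides, H6-O4 forms, H6-C6 breaks and S9-S3 breaks. C6-S9 rises to a double bond, and S3-O4 drops to a single bond. On both sides the changed group stands directly on C6, an atom whose bonds change.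

Either member's reaction energy is a difference between the separate, relaxed molecules of the two sides: right-hand side less left-hand side; the same structures, those optimised in the gas phase, are used in both media; only the medium changes; the reaction energies stay electronic and at B3LYP-D3(BJ)/def2-SVP; lower means more negative or less positive, and a lower member is named only where the two differ by more than 1.0 kcal/mol.

In the gas phase the reaction energy of the acetoxymethyl member is 23.1 kcal/mol and that of the propyl member 18.3 kcal/mol; the propyl member's reaction energy is the lower of the two, by 4.8 kcal/mol.

In a conductor-like polarizable continuum model of toluene, 21.6 kcal/mol is computed as the reaction energy of the acetoxymethyl member, 16.7 kcal/mol as that of the propyl member; the propyl member's reaction energy is the lower of the two, by 4.9 kcal/mol.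

The difference, the propyl member's reaction energy less the acetoxymethyl member's, is itself a reaction energy: that of a formal exchange, the propyl member's reaction run forwards and the acetoxymethyl member's run backwards.

Between the gas phase and the conductor-like model of toluene the shifts in reaction energy are -1.5 kcal/mol for the acetoxymethyl member, -1.6 kcal/mol for the propyl member; that takes the difference from -4.8 kcal/mol to -4.9 kcal/mol: a change of 0.1 kcal/mol.

Within the class (82 counted pairs from 64 reactions), signs aside, the median is 1.2 kcal/mol for a reaction energy's shift and 0.2 kcal/mol for a difference's change, and 0.6 kcal/mol bounds the change in eight pairs out of ten; a lower member is named in the gas phase in 65 pairs; in the conductor-like model of toluene that member stays lower in 62, gives way in none, and the call is too close in 3; this pair is one of the pairs counted for the class.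

If a further pair from the class is to be judged, the difference in the gas phase is kept as the estimate in the conductor-like model of toluene, with 0.6 kcal/mol either way covering eight cases out of ten; the lower member stays the lower in 62 of 65 pairs that can be ranked; one reaction energy alone shifts by 1.2 kcal/mol in the median, at least double the 0.2 kcal/mol of a difference; whether the continuum model is right in itself, these counts do not say.

This pair: a change of 0.1 kcal/mol in the difference, within the 0.6 kcal/mol that covers eight pairs in ten; in the gas phase as in the conductor-like model of toluene, the lower reaction energy belongs to the propyl member.

How often such an estimate holds was counted on some computed cases of the class; for further cases it may hold less often.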